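Same two starting materials, two ways to join them. One is the azomethine ylide `C/[N+:6]([CH2-:2])=[CH:9]\c1ccc([N+](=O)[O-])cc1`, the other the bromoalkyne `C[C:1]#[C:3]Br`. The ylide offers two carbon ends with N6 between them: C2, a methylene end, and C9, which carries the nitrophenyl group. The alkyne offers two carbon ends as well: C1 carries the methyl group and C3 carries the bromine. Each ylide end has to bond to one alkyne end, and there are two ways of pairing them.

One pairing is drawn as `C/[N+:6]([CH2-:2])=[CH:9]\c1ccc([N+](=O)[O-])cc1.C[C:1]#[C:3]Br>>C[N:6]1[CH2:2][C:1](C)=[C:3](Br)[C@H:9]1c1ccc([N+](=O)[O-])cc1`. Here C9-C3 forms and C2-C1 forms, which puts the bromine-bearing ring carbon beside the carbon with the aryl group. This is the bromo-bearing carbon at substituted carbon path. The other pairing is drawn as `C/[N+:6]([CH2-:2])=[CH:9]\[c:7]1ccc([N+](=O)[O-])cc1.C[C:1]#[C:3]Br>>C[N:6]1[CH2:2][C:3](Br)=[C:1](C)[C@H:9]1[c:7]1ccc([N+](=O)[O-])cc1`. Here C9-C1 forms and C2-C3 forms, which puts the bromine-bearing ring carbon beside the methylene. This is the bromo-bearing carbon at unsubstituted carbon path. Either way the product holds a five-membered ring containing the nitrogen, with a carbon-carbon double bond between C1 and C3 where the alkyne stood, and the ylide's N6-C9 double bond drops to a single bond.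

A chemist choosing between these two products has three questions. How far have the new bonds come at each transition state? How high is each barrier, counted from the same separated pair? And what, if anything, tells the two transition states apart?

Start with the bonds being made. The charges are IAO charges and the bond orders are of Wiberg's kind, in the IAO basis, at B3LYP-D3(BJ)/def2-SVP. Take the pairing of C9 with C3: C9-C3 has made 16% of its change in bond order at the transition state of the bromo-bearing carbon at substituted carbon path, and C2-C1 has made 20% of its change in bond order. As for the two new bonds, at the transition state of the bromo-bearing carbon at substituted carbon path, C2-C1 and C9-C3 are about equally far along. Now the pairing of C9 with C1: C9-C1 has made 13% of its change in bond order at the transition state of the bromo-bearing carbon at unsubstituted carbon path, and C2-C3 has made 22% of its change in bond order. On where the saddle points sit, the transition state is early in both paths.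

Now the heights. Unless something else is named, an energy here is an electronic energy at ωB97M-V/def2-TZVP on geometries from B3LYP-D3(BJ)/def2-SVP in the gas phase and a barrier is counted from the separated molecules. In the calculation, the barrier in electronic energy above the separated molecules at ωB97M-V/def2-TZVP//B3LYP-D3(BJ)/def2-SVP in the gas phase on the bromo-bearing carbon at substituted carbon path, 1.4 kcal/mol, and that on the bromo-bearing carbon at unsubstituted carbon path, 0.8 kcal/mol, are about the same. Set against each other, the barrier in electronic energy above the separated molecules at ωB97M-V/def2-TZVP//B3LYP-D3(BJ)/def2-SVP in the gas phase of the bromo-bearing carbon at unsubstituted carbon path and that of the bromo-bearing carbon at substituted carbon path lie 0.6 kcal/mol apart, which counts as about the same. As for a choice between the two pairings, the bromo-bearing carbon at unsubstituted carbon path and the bromo-bearing carbon at substituted carbon path lie too close to name a winner.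

What of the finished rings? The reaction energy in electronic energy between the separate, relaxed molecules of the two sides at ωB97M-V/def2-TZVP//B3LYP-D3(BJ)/def2-SVP in the gas phase on the bromo-bearing carbon at substituted carbon path, -93.3 kcal/mol, and that on the bromo-bearing carbon at unsubstituted carbon path, -93.7 kcal/mol, are about the same.

Next, the charges at the two saddle points, beginning with the carbon that carries the aryl group and meets a different alkyne carbon on each path. Here the charge on C9 at the transition state of the bromo-bearing carbon at substituted carbon path, -0.13 e, and that at the transition state of the bromo-bearing carbon at unsubstituted carbon path, -0.14 e, are about the same. For the methylene carbon, the calculation has a charge of -0.25 e on C2 at the transition state of the bromo-bearing carbon at substituted carbon path beside a charge of -0.23 e on C2 at the transition state of the bromo-bearing carbon at unsubstituted carbon path.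

One last look at the barriers: the barrier in electronic energy above the separated molecules at B3LYP-D3(BJ)/def2-SVP in the gas phase on the bromo-bearing carbon at substituted carbon path, -0.6 kcal/mol, is higher than that on the bromo-bearing carbon at unsubstituted carbon path, -1.8 kcal/mol.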